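`CC(=O)[N-:5][N+:8](C)=[CH2:9].N#CC[C:3]#[CH:2]>>CC(=O)[N:5]1[N:8](C)[CH2:9][C:3](CC#N)=[CH:2]1`

`CC(=O)[N-:5][N+:8](C)=[CH2:9].Clc1ccc([C:3]#[CH:2])cc1>>CC(=O)[N:5]1[N:8](C)[CH2:9][C:3](c2ccc(Cl)cc2)=[CH:2]1`

Each of the two reactions drawn here, read from left to right, is a 1,3-dipolar cycloaddition of an azomethine imine to an alkyne.

Same in both: the azomethine imine, an open chain built on the three atoms N5, N8 and C9. N5 carries the formal negative charge and an acetyl group. N8 carries the formal positive charge and a methyl group, and it is double-bonded to C9, a methylene carbon. The cyanomethyl member and the 4-chlorophenyl member each bring a terminal alkyne to it, with the triple bond between C3 and C2. C2 is the end carbon and carries a hydrogen; C3 is the inner carbon and carries the substituent.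

Two bonds form, the same pair in both members: C9-C3 and N5-C2. No bond breaks. C9-N8 drops to a single bond and C3-C2 drops to a double bond.

The one thing changed is the group on C3. The cyanomethyl member has a methylene carbon bonded to C3, and that methylene holds the cyano group. The 4-chlorophenyl member has a benzene ring bonded to C3 through a ring carbon, with chlorine para to that carbon. C3 gains the new bond to C9, which puts the changed group directly on a reacting atom.

Each product holds a five-membered ring. Its atoms run N5, N8, C9, C3, C2, with the acetyl group on N5, the methyl group on N8, and the ring double bond between C3 and C2. Both nitrogens are neutral in the products.

The two barriers have the same kind of zero: the separated molecules; electronic energy and the level B3LYP-D3(BJ)/def2-SVP apply to every barrier here; the energies in both media rest on the geometries optimised in the gas phase; two barriers that lie 1.0 kcal/mol or less apart count as too close to call.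

For the cyanomethyl member the barrier in the gas phase is 6.1 kcal/mol, for the 4-chlorophenyl member it is 8.1 kcal/mol; the cyanomethyl member's is the lower by 2.0 kcal/mol.

In a conductor-like polarizable continuum model of acetonitrile the calculation gives 9.8 kcal/mol for the cyanomethyl member and 10.5 kcal/mol for the 4-chlorophenyl member; at 0.7 kcal/mol apart the two are too close to call.

The cyanomethyl member's barrier moves by +3.7 kcal/mol from the gas phase to the conductor-like model of acetonitrile, the 4-chlorophenyl member's by +2.4 kcal/mol; the gap between the two, counted as the 4-chlorophenyl member's barrier less the cyanomethyl member's, changes from +2.0 kcal/mol to +0.7 kcal/mol, by 1.3 kcal/mol.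

Taking the counted pairs of the class together, 150 pairs of 171 reactions, by size, the median move is 3.3 kcal/mol for a barrier and 0.6 kcal/mol for a gap, and eight gaps of ten move by 1.2 kcal/mol or less; of the 104 pairs whose gap is called in the gas phase, the order in the conductor-like model of acetonitrile is the same in 83, the reverse in none and too close to call in 21; the class's count takes in this pair too.

If a further pair of this class is in question, the gap in the conductor-like model of acetonitrile is estimated as the gap in the gas phase, plus or minus 1.2 kcal/mol in eight cases of ten; the barriers themselves move at least twice as far: 3.3 kcal/mol in the median against 0.6 kcal/mol; these numbers are on the change of medium alone, not on how true the continuum model is.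

The gap of this pair moves by 1.3 kcal/mol, which lies beyond the 1.2 kcal/mol that covers eight cases of ten; the pair's order, called in the gas phase, comes too close to call in the conductor-like model of acetonitrile.

How often such an estimate holds was counted on some computed cases of the class; for further cases it may hold less often.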